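`C[B:8](C)[CH2:4]/[CH:3]=[CH:2]\c1ccc(Br)cc1`

Two methyl groups and a methylene carbon, C4, sit on boron B8, and a para-bromophenyl ring sits on C2, at the other end of the three-carbon chain: `C[B:8](C)[CH2:4]/[CH:3]=[CH:2]\c1ccc(Br)cc1>>C[B:8](C)[C@@H:2](c1ccc(Br)cc1)[CH:3]=[CH2:4]`. As drawn, from left to right, this step is a 1,3-borotropic shift of an allylboron compound.

Notes to self, reactant side. The chain runs C4, C3, C2. C4 is the methylene carbon between boron and the alkene, C3 is the middle alkene carbon with one hydrogen, and C2 is the alkene carbon with one hydrogen and the aryl ring. The double bond is drawn cis: C4 and the aryl ring stand on the same side of it. B8 has three carbon neighbours, the two methyl groups and C4, and the drawing puts no formal charge on it or on any other atom. The bromine stands on the ring carbon opposite the one bonded to C2.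

Now the changes, all among B8, C4, C3 and C2. B8-C2 forms. B8-C4 breaks. C4-C3 rises to a double bond. C3-C2 drops to a single bond. The two methyl groups stay on boron, and the aryl ring keeps its bromine.

The product is `[CH2:4]=[CH:3][C@@H:2]([B:8](C)C)c1ccc(Br)cc1`. Its new features are the bond from boron to C2 and a terminal alkene with C4 as its methylene end. C2 now bears hydrogen, the aryl ring, boron and C3, and it is a stereocentre, drawn as one configuration.

Geometries from B3LYP-D3(BJ)/def2-SVP; on them electronic energies in the gas phase, barriers from the reactant at its lowest located minimum. At M06-2X/def2-TZVP this step's barrier is 12.3 kcal/mol, at ωB97M-V/def2-TZVP 13.9 kcal/mol: a move by +1.6 kcal/mol. Of its class 49 steps are computed alike: for them that move has a median of +1.6 kcal/mol, and eight of ten lie between +1.3 kcal/mol and +1.7 kcal/mol: this step lies inside that span. What to allow for on a next step of this class computed alike: 0.3 kcal/mol around the barrier at M06-2X/def2-TZVP with the class's median added, as in eight of ten or more of these steps. For this step the sum is 13.9 kcal/mol and the barrier at ωB97M-V/def2-TZVP 13.9 kcal/mol: 0.0 kcal/mol apart, within the allowance; taken as it is, the barrier at M06-2X/def2-TZVP misses that at ωB97M-V/def2-TZVP by 1.6 kcal/mol; this step is one of the 49 steps counted.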